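`CC(=O)[C:3]#[N+:1][O-:9].C/[CH:8]=[CH:7]/[N+](=O)[O-]`

Five atoms make up the ring in which the bonds change: C3, N1 and O9 of the nitrile oxide `CC(=O)[C:3]#[N+:1][O-:9]`, and C7 and C8 of the alkene `C/[CH:8]=[CH:7]/[N+](=O)[O-]`. In the nitrile oxide C3 carries an acetyl group and is triply bonded to N1, which bears a positive formal charge. N1 is singly bonded to O9, which bears a negative formal charge. In the alkene C7 and C8 are joined by a double bond; C7 carries the nitro group and C8 a methyl group.

The reactants are two separate molecules, so the ring is open at two places. Each new bond joins an end of the three-atom chain C3, N1, O9 to an end of the two-atom unit C7, C8. C3 bonds to C8, the carbon with the methyl group, and O9 bonds to C7, the carbon with the nitro group. The product is `CC(=O)[C:3]1=[N:1][O:9][C@H:7]([N+](=O)[O-])[C@H:8]1C`. In it the acetyl group stays on C3, the nitro group on C7 and the methyl group on C8. Two new bonds close the ring: C3-C8 and O9-C7. C3-N1 drops to a double bond, and C8-C7 drops to a single bond. N1-O9 is drawn as a single bond on both sides of the arrow.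

As drawn, from left to right, this step is a 1,3-dipolar cycloaddition of a nitrile oxide to an alkene.

How high is the summit of this path? Barriers are counted from the complex of the two partners; unless something else is named they are given in electronic energy, in the gas phase, at B3LYP-D3(BJ)/def2-SVP. The bond orders are of Wiberg's kind, in the IAO basis. At the summit the eye goes to the two distances that are to become new bonds, C3-C8 and O9-C7. In the calculation, 30% into the stretch of the path in which the bonds change, the electronic energy at B3LYP-D3(BJ)/def2-SVP in the gas phase stands at 14.6 kcal/mol above the complex of the two partners; C3-C8 is 2.11 Å long (bond order 0.33), O9-C7 is 2.44 Å long (0.18). The calculation gives a barrier of 14.6 kcal/mol in electronic energy above the complex of the two partners at B3LYP-D3(BJ)/def2-SVP in the gas phase. Beside it stands a barrier of 17.2 kcal/mol in electronic energy above the complex of the two partners at ωB97M-V/def2-TZVP//B3LYP-D3(BJ)/def2-SVP in the gas phase.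

Where on the path does that summit lie? The transition state lies at 30% of the stretch of the path in which the bonds change. Judged by how far the bond changes have come, the transition state is early.

Two different bonds are being made in the same step: C3-C8 joins carbon to carbon, and O9-C7 joins oxygen to carbon. Which of the two has come further at the summit? At the transition state, O9-C7 is less advanced than C3-C8.

How many stages does the path have, and do the two new bonds change together or one after the other? The path runs in one stage. Along the path O9-C7 lags behind C3-C8. On the path itself, C3-C8 is half changed at 39% of the stretch of the path in which the bonds change. On the same scale, O9-C7 is half changed at 61% of that stretch.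

How do the two new bonds stand on the other side of the summit? The atoms to watch are the same: C3 with its acetyl group paired with C8 and its methyl group, and O9 paired with C7 and its nitro group. Next, 96% into the stretch of the path in which the bonds change, the electronic energy at B3LYP-D3(BJ)/def2-SVP in the gas phase stands at 28.4 kcal/mol below the complex of the two partners; C3-C8 is 1.53 Å long (bond order 0.96), O9-C7 is 1.58 Å long (0.86).

At 96% of that stretch the path is not yet at its end: the energy there lies 7.0 kcal/mol above the minimum at the product end of the path. The step comes out with a reaction energy of -35.4 kcal/mol in electronic energy between the minima at the two ends of the path at B3LYP-D3(BJ)/def2-SVP in the gas phase. For steps of this kind the more reliable ωB97M-V/def2-TZVP puts the reaction energy about 10 kcal/mol lower than B3LYP-D3(BJ)/def2-SVP does, which would make it about -45 kcal/mol for this step.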